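`CC(=O)OCC[S:4]C.[CH3:8][Br:1]`

We begin with what is drawn on the board. S4 carries a methyl group on one side and, on the other, a two-carbon chain that ends at the oxygen of an ester group. C8 is a methyl carbon with three hydrogens and Br1 on it. The whole change reads `CC(=O)OCC[S:4]C.[CH3:8][Br:1]>>CC(=O)OCC[S@@+:4](C)[CH3:8].[Br-:1]`. The step drawn here, read from left to right, is a bimolecular alkylation of a sulfide by an alkyl halide to a sulfonium salt. S4-C8 forms and C8-Br1 breaks, S4 bears a positive formal charge on the right, and Br1 stands alone there as an anion.

What should we make of this from the structures? The forecaster reasoned that the distant ester group would withdraw only mildly and that S4 would stay a good nucleophile. It judged that a methyl carbon bearing bromide would be as open to backside attack as an alkyl centre could be. Charges would have to appear from neutral partners, and the forecaster reasoned that acetonitrile would stabilise them. The forecaster concluded that the barrier should land in the range expected for sulfides with methyl halides. A backside substitution at a methyl carbon should place the making and the breaking in one transition state, with neither bond changing ahead of the other. The forecaster reasoned that the ion pair would be favoured only modestly and that the transition state should therefore sit centrally on the path. One would also expect a single saddle with no intermediate or shoulder on the way, and therefore a path in one stage.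

Two conventions go on the board next. Energies are given in electronic energy at B3LYP-D3(BJ)/ma-def2-SVP (with p functions on hydrogen) in a conductor-like polarizable continuum model of acetonitrile, unless something else is named, and a barrier is counted from the complex of the two partners; the geometries were optimised in that medium too. Alongside that, the bond orders are of Wiberg's kind, in the IAO basis.

Now we walk along the path. Where does the transition state lie? The transition state lies at 47% of the stretch of the path in which the bonds change. Our eyes stay on C8, with S4 on one side and Br1 on the other. At 47% of the stretch of the path in which the bonds change the electronic energy at B3LYP-D3(BJ)/ma-def2-SVP (with p functions on hydrogen) in a conductor-like polarizable continuum model of acetonitrile is 12.7 kcal/mol above the complex of the two partners, with S4-C8 at 2.44 Å (bond order 0.41), C8-Br1 at 2.45 Å (0.50).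

How high is this saddle point? The calculation puts the climb to it at an 18.1 kcal/mol barrier in electronic energy above the complex of the two partners at ωB97M-V/def2-TZVP//B3LYP-D3(BJ)/ma-def2-SVP (with p functions on hydrogen) in a conductor-like polarizable continuum model of acetonitrile. Beside that stands a 12.7 kcal/mol barrier in electronic energy above the complex of the two partners at B3LYP-D3(BJ)/ma-def2-SVP (with p functions on hydrogen) in a conductor-like polarizable continuum model of acetonitrile. The blind forecast of 21.0 kcal/mol for the barrier in electronic energy above the complex of the two partners at B3LYP-D3(BJ)/ma-def2-SVP (with p functions on hydrogen) in a conductor-like polarizable continuum model of acetonitrile came out 8.3 kcal/mol too high.

As for its position, the blind forecast that the transition state would be central holds: judged by how far the bond changes have come at the transition state, 45% on average (under 40% early, over 60% late), the transition state is central; the per cent of the stretch says where it lies on the way, which is another measure. Now the sequence. The blind forecast that the two bonds would change together along the path is one that the numbers lean against: the bond orders put the breaking of C8-Br1 slightly ahead of the forming of S4-C8, though not by enough on every measure for a firm call. The forecast that the path would run in one stage holds: along the path the bonds change in one stage.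

We go on past the saddle point and look again at S4 and Br1 on either side of C8. At 73% of the stretch of the path in which the bonds change the electronic energy at B3LYP-D3(BJ)/ma-def2-SVP (with p functions on hydrogen) in a conductor-like polarizable continuum model of acetonitrile is 6.8 kcal/mol above the complex of the two partners, with S4-C8 at 2.16 Å (bond order 0.73), C8-Br1 at 2.70 Å (0.20). The point at 73% of that stretch is not the path's end: its energy stands 17.8 kcal/mol above the minimum at the product end of the path. For the path as a whole the calculation finds a reaction energy in electronic energy between the minima at the two ends of the path at B3LYP-D3(BJ)/ma-def2-SVP (with p functions on hydrogen) in a conductor-like polarizable continuum model of acetonitrile that comes to -11.0 kcal/mol.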